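`CC[C:6]1=[CH:9][C@H:1]2[N:8]=[N:11][C@:5]1(C)[N:10]=[N:2]2`

How far does the barrier to losing dinitrogen from this bridged ring system move when one group on C6 is exchanged, and does any other computed quantity move along with it?

Start from one member, drawn with its labels: `CC[C:6]1=[CH:9][C@H:1]2[N:8]=[N:11][C@:5]1(C)[N:10]=[N:2]2>>CC[c:6]1[c:5](C)[n:11][n:8][cH:1][cH:9]1.[N:2]#[N:10]`. The reactant has two bridgehead carbons, C1 and C5, joined by three bridges of two atoms each: C9 and C6, N8 and N11, N2 and N10. C1 bears a hydrogen and C5 a methyl group. The drawing alone tells which bonds are at stake: C5-N10 breaks and N2-C1 breaks. N2 and N10 leave as dinitrogen. What stays behind is a six-membered ring with two adjacent nitrogens, and the methyl group and the varied group stand on neighbouring ring carbons. All five members share this step.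

What has to be known next is what differs, and where it sits. C6 is a direct neighbour of C5; between C6 and C1 stands C9. The varied group is therefore attached beside one of the two carbons that give up a nitrogen, with one ring atom between it and the other carbon. The five reactants are the ethyl member `CCC1=C[C@H]2N=N[C@]1(C)N=N2`, the ethoxy member `CCOC1=C[C@H]2N=N[C@]1(C)N=N2`, the cyclopropyl member `C[C@]12N=N[C@H](C=C1C1CC1)N=N2`, the (trimethylsilyl)methyl member `C[Si](C)(C)CC1=C[C@H]2N=N[C@]1(C)N=N2` and the tert-butyl member `CC(C)(C)C1=C[C@H]2N=N[C@]1(C)N=N2`.

Sorting them needs nothing but the drawings. The ethoxy group is bound to C6 through oxygen; the other four are bound through carbon. Among those four, the ethyl and (trimethylsilyl)methyl groups are attached by a methylene carbon, which carries a methyl group in one case and silicon in the other. The cyclopropyl group is attached by a ring carbon with one hydrogen. The tert-butyl group is attached by a carbon that carries three methyl groups.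

The drawings stop there. They name atoms and bonds, and they hold no heights. One convention has to stand before any height is quoted: the level is ωB97M-V/def2-TZVP//B3LYP-D3(BJ)/def2-SVP in the gas phase and the energies are given in electronic energy, unless something else is named; a barrier is counted from the reactant at its lowest located minimum.

How high is the climb for the pair that differs in the atom bound to C6, ethyl and ethoxy? The barrier in electronic energy above the reactant at its lowest located minimum at ωB97M-V/def2-TZVP//B3LYP-D3(BJ)/def2-SVP in the gas phase for the ethyl member, 2.8 kcal/mol, and that for the ethoxy member, 3.2 kcal/mol, are about the same. That settles one pair and leaves three groups open. How do the group attached by a ring carbon and the group that carries silicon stand against each other? The barrier in electronic energy above the reactant at its lowest located minimum at ωB97M-V/def2-TZVP//B3LYP-D3(BJ)/def2-SVP in the gas phase for the cyclopropyl member, 1.9 kcal/mol, is lower than that for the (trimethylsilyl)methyl member, 3.4 kcal/mol. One member remains, the one with three methyl groups on the attached carbon, and the calculation assigns it a barrier of 1.9 kcal/mol in electronic energy above the reactant at its lowest located minimum at ωB97M-V/def2-TZVP//B3LYP-D3(BJ)/def2-SVP in the gas phase for the tert-butyl member. How wide is the whole window? The five barriers span a range of 1.5 kcal/mol between the lowest and the highest value of the barrier in electronic energy above the reactant at its lowest located minimum at ωB97M-V/def2-TZVP//B3LYP-D3(BJ)/def2-SVP in the gas phase in the series.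

A sceptic now wants one other quantity at a time, beginning with the overall energy of the step. Every member ends in the same kind of ring plus dinitrogen, and the group on C6 is the one difference between them. How do the five line up? In rising order of the reaction energy in electronic energy between the separate, relaxed molecules of the two sides at ωB97M-V/def2-TZVP//B3LYP-D3(BJ)/def2-SVP in the gas phase: the ethoxy member, -63.4 kcal/mol; the (trimethylsilyl)methyl member, -61.8 kcal/mol, and the ethyl member, -61.1 kcal/mol, and the cyclopropyl member, -61.0 kcal/mol, about the same; the tert-butyl member, -59.8 kcal/mol.

Next comes the transition state itself. Two bonds break, and the drawing is silent on how each of them stands at the saddle point. The terms for that question have to be fixed: bond orders are Wiberg bond orders in the IAO basis and charges are IAO charges, at B3LYP-D3(BJ)/def2-SVP. Where on the path does the saddle point lie? The transition state is early in all five members. How much of each bond's change has happened there, taking the ethyl group as the case to start from? C5-N10 stands at 22% of its change in bond order at the transition state of the ethyl member, and N2-C1 stands at 21% of its change in bond order. Does oxygen on C6 alter that balance? At the transition state of the ethoxy member, N2-C1 and C5-N10 are about equally far along. And the group that carries silicon? C5-N10 stands at 22% of its change in bond order at the transition state of the (trimethylsilyl)methyl member, and N2-C1 stands at 22% of its change in bond order.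

Bond orders are one measure and distances another, and a careful reader asks for both. What are the two carbon-nitrogen distances at the saddle point with three methyl groups on the attached carbon? C5-N10 at the transition state of the tert-butyl member, 1.70 Å, and N2-C1, 1.67 Å, are about the same. For the group bound through oxygen, the optimised structure has C5-N10 at 1.68 Å and N2-C1 at 1.68 Å at the transition state of the ethoxy member. The attached ring carbon gives C5-N10 at 1.69 Å and N2-C1 at 1.68 Å at the transition state of the cyclopropyl member. The two groups attached by a methylene carbon remain, with C5-N10 at 1.69 Å and N2-C1 at 1.67 Å at the transition state of the ethyl member and C5-N10 at 1.69 Å and N2-C1 at 1.68 Å at the transition state of the (trimethylsilyl)methyl member.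

Charge is the remaining quantity to test, and the atom to ask about is the neighbour of C6 that gives up a nitrogen. What does C5 carry at the saddle point across the series? The calculation finds a charge of 0.13 e on C5 at the transition state of the tert-butyl member, a charge of 0.13 e on C5 at the transition state of the ethoxy member and a charge of 0.14 e on C5 at the transition state of the cyclopropyl member. The two members still open have a charge of 0.14 e on C5 at the transition state of the ethyl member and a charge of 0.14 e on C5 at the transition state of the (trimethylsilyl)methyl member. And C1, the other carbon that gives up a nitrogen, with C9 between it and C6? With oxygen on C6 the saddle point has a charge of 0.00 e on C1 at the transition state of the ethoxy member, and beside it stands a charge of -0.01 e on C1 at the transition state of the ethyl member.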